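As drawn, `N[c:7]1[n:6][cH:9]o[c:5]1N` is a five-membered ring holding one oxygen and one nitrogen, N6. Two of its carbons carry amino groups: C5, which is bonded to the ring oxygen, and its neighbour C7, which is bonded to N6. The third ring carbon, C9, bears a hydrogen and sits between the oxygen and N6. In the product `N[C:7]1=[N:6][CH:9]2O[C:5]21N` a new bond, C5-C9, forms across the ring. The oxygen, C5 and C9 then make up a three-membered ring, while C5, C9, N6 and C7 make up a four-membered ring that shares the new bond. No bond of the drawn skeleton is lost. One amino group therefore stands directly on a reacting atom, and the other stands next to one.

From these structures alone the forecaster reasoned that the cost of the step would come from giving up the delocalization of the five-membered ring and from building two small rings on one shared bond. The forecaster thought the two amino groups would take only a little off that cost. It reasoned that the new bond would be worth something only once the two carbons stood close, and so it expected a transition state lying toward the product side. With a single bonding event and nothing conceivable between the open ring and the closed bicycle, the forecaster expected one uninterrupted passage through one transition state.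

Two conventions are needed to follow the path. On the energies, barriers are counted from the minimum at the reactant end of the path; unless something else is named they are given in electronic energy, in the gas phase, at B3LYP-D3(BJ)/def2-SVP. On the bonding, by bond order is meant the Wiberg bond order in the IAO basis, by charge the IAO charge.

The thing to watch throughout is the separation of the two carbons flanking the oxygen. Near the top of the profile, at 25% of the stretch of the path in which the bonds change the electronic energy at B3LYP-D3(BJ)/def2-SVP in the gas phase is 87.8 kcal/mol above the minimum at the reactant end of the path, with C5-C9 at 1.89 Å (bond order 0.40). For the location of the saddle point itself, the transition state comes at 28% of the stretch of the path in which the bonds change. On that location: the blind forecast that the transition state would be late does not hold: judged by how far the bond changes have come, the transition state is early.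

The climb as the calculation gives it amounts to a barrier of 87.8 kcal/mol in electronic energy above the minimum at the reactant end of the path at B3LYP-D3(BJ)/def2-SVP in the gas phase. A single-point evaluation on the same geometries gives a barrier of 85.5 kcal/mol in electronic energy above the minimum at the reactant end of the path at ωB97M-V/def2-TZVP//B3LYP-D3(BJ)/def2-SVP in the gas phase. On the height: the blind forecast of 55.0 kcal/mol for the barrier in electronic energy above the minimum at the reactant end of the path at B3LYP-D3(BJ)/def2-SVP in the gas phase came out 32.8 kcal/mol too low.

Beyond the saddle point the question is how the contact between the two carbons stands as the three-membered ring takes its shape. The calculation shows that at 78% of the stretch of the path in which the bonds change the electronic energy at B3LYP-D3(BJ)/def2-SVP in the gas phase is 73.0 kcal/mol above the minimum at the reactant end of the path, with C5-C9 at 1.54 Å (bond order 0.85). What remains is the form of the path as a whole, and here the blind forecast that the path would run in one stage holds: the path has a single stage.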